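Bonds to make and break in `N(S(=O)(=O)c1ccc(cc1)-c1onc(n1)-c1sc(C)cc1)([CH:7]C(C)C)CC.O(C([CH:9]=[CH2:3])=O)C>>S(c1ccc(-c2onc(n2)-c2ccc(s2)C)cc1)(=O)(N(CC)[C@H:7](C(C)C)[CH2:3][CH:9]C(=O)OC)=O`: C7-C3 forms, C3-C9 turns into a single bond, and no drawn bond breaks. The change drawn is an addition of a carbon radical to an alkene that bears an acceptor group.

Now the neighbours of the reacting atoms. C7 is the radical carbon of the substrate. It bears one hydrogen, an isopropyl group and the sulfonamide nitrogen, and that nitrogen carries an ethyl group and the sulfonyl group. The sulfonyl sulfur is attached to a benzene ring that carries an oxadiazole, and the oxadiazole in turn carries a methylthiophene. C3 is the methylene end of the methyl acrylate. C9 bears the ester group, and in the product C9 is the radical carbon, bonded to the ester carbonyl carbon.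

Open questions for later me: how close are C7 and C3 in the transition state, and how much has C3-C9 stretched there?

In the optimised structures the alkene has C3-C9 at 1.32 Å at the path's reactant end. The two bonds in question come out as C7-C3 measuring 2.30 Å in the transition structure and C3-C9 measuring 1.36 Å at the transition state. Set beside those are C7-C3 measuring 1.54 Å in the path's last minimum and C3-C9 measuring 1.48 Å at the path's end.

How high is the barrier, and where does the step land? For the energies: barriers start from the complex of both partners, as gas-phase electronic energy. The energies and coordinates were computed with OrbMol v2, a neural network potential. The calculation returns a barrier that comes to 5.0 kcal/mol. Next comes a reaction energy of -23.6 kcal/mol from the first minimum to the last. The start is one located arrangement of the partners, in one conformer, which need not be the lowest. The potential was built to copy ωB97M-V in def2-TZVPD.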